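A: What sits around the reacting atoms of this azide, and which bonds change?

B: Start with the drawing: `CC(C)O[C:5](=[CH2:3])[CH2:6][N:8]=[N+:7]=[N-:9]>>CC(C)O[C:5]([CH2:3][N:9]=[N+:7]=[N-:8])=[CH2:6]`. C5 carries the isopropoxy group through its oxygen, and two methylene carbons stand next to it: C3, drawn with a double bond to C5, and C6, drawn with a single bond to C5. The step drawn here, read from left to right, is a [3,3]-sigmatropic shift of an allylic azide (Winstein rearrangement). The molecules on the two sides of this step are the same, though atoms have changed places: the step is degenerate. The reactant is an allyl azide: the azide chain is bonded to C6 through N8, with N7 in the middle and N9 at the free end. C3 is the open end of the alkene and carries two hydrogens. C6 also carries two hydrogens. In the step, N8 leaves C6, and the N8-C6 bond breaks. N9 bonds to C3, and the N9-C3 bond forms. Between the carbons, the C5-C3 bond drops to a single bond and the C6-C5 bond rises to a double bond. In the product, N8 is the free end of the azide chain and C6 is the open end of the alkene. Barriers are heights above the reactant at its lowest located minimum; every structure stays as optimised in the gas phase; a solvent model changes the energy alone; barriers are told in electronic energy, at B3LYP-D3(BJ)/def2-SVP. The barrier of this step is 28.4 kcal/mol in the gas phase, 26.5 kcal/mol in a conductor-like polarizable continuum model of acetonitrile; the shift with the change of medium is -1.9 kcal/mol. Across the 140 steps counted in this class, the barrier shifts by a median of -1.7 kcal/mol, in eight of ten steps by -2.6 kcal/mol to -0.7 kcal/mol; this step, itself counted, lies within that span. When a further step of the class is taken up, to get the barrier in the conductor-like model of acetonitrile, take 1.7 kcal/mol off the one in the gas phase; the margin that goes with the estimate is 1.0 kcal/mol (so far does the span reach from its median); no error of a continuum model is in that margin, only the spread of the shift; with 1.0 kcal/mol of margin on 1.7 kcal/mol, eight cases of ten share the sign of the shift, while its size runs from -2.6 kcal/mol to -0.7 kcal/mol. Worked through for this step, 28.4 kcal/mol less 1.7 kcal/mol equals 26.7 kcal/mol, beside 26.5 kcal/mol computed in the conductor-like model of acetonitrile; the gap, 0.2 kcal/mol, lies inside the margin; with nothing taken off the gap would be 1.9 kcal/mol.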